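`OC/[CH:5]=[NH+:4]\[CH2-:1].C=[CH:9]N`

The bonds to be made and broken, C1-C9, C5-H9 and C9-H9, carry labels on their carbon atoms in the reaction `OC/[CH:5]=[NH+:4]\[CH2-:1].C=[CH:9]N>>C=[C:9](N)[CH2:1][NH:4][CH2:5]CO`; H9 is the hydrogen that starts on C9. In this step a carbon-carbon bond forms, a carbon-hydrogen bond forms, a carbon-hydrogen bond breaks and a carbon-nitrogen double bond becomes a single bond; the steps of its class, steps that start from two molecules, taken from a public data set and computed anew, all share this pattern of bonds between the same elements. The sorting looks at the changing bonds and at which of them share an atom, at nothing beyond in the molecules; the members hold up to 10 non-hydrogen atoms. One molecule, `[CH2-:1]/[NH+:4]=[CH:5]\CO`, is built on the chain of C1, N4 and C5. C1 is a methylene carbon with a formal negative charge. N4 carries one hydrogen and a formal positive charge, and a double bond joins it to C5. C5 bears one hydrogen and a hydroxymethyl group. The partner, `C=[CH:9]N`, is vinylamine: C9 carries an amino group and the hydrogen H9, and a double bond ties it to a terminal methylene carbon. Between the two molecules, C1-C9 forms. H9 changes partner, from C9 to C5: C9-H9 breaks and C5-H9 forms in the same step. C5-N4 drops to a single bond. At the saddle point the reacting atoms C1, C9, H9, C5 and N4 form a ring of five atoms. The product `C=[C:9](N)[CH2:1][NH:4][CH2:5]CO` is neutral: C1 is now a methylene carbon linking C9 to N4, N4 is a secondary amine nitrogen bearing one hydrogen, and C5 is a methylene carbon bearing the former H9 beside its original hydrogen. Measured from the separated molecules, the two barriers share one level, B3LYP-D3(BJ)/def2-SVP, which also gave geometries and harmonic frequencies; each gas counts as ideal, 1 atm, 298.15 K; in this class two molecules meet at the saddle point. Three terms lead from the electronic barrier to the free energy of activation: zero-point energy, thermal enthalpy, and minus the temperature times the entropy, each as a change. +11.2 kcal/mol: that is the correction of this step, whose barrier is 23.3 kcal/mol in electronic energy and 34.5 kcal/mol in free energy. Two molecules become one unit at the saddle point, so free motion turns into vibration: the entropy term alone comes to +12.5 kcal/mol. 64 of this class's steps give a median correction of +9.7 kcal/mol; their middle four fifths span +8.0 kcal/mol to +11.4 kcal/mol; the step told here lies inside that range. An estimate for a further step of the class: its electronic barrier and 9.7 kcal/mol on top, give or take 1.7 kcal/mol; at least four counted steps in five bear that out. Here: 23.3 kcal/mol plus 9.7 kcal/mol makes 33.0 kcal/mol, against 34.5 kcal/mol computed: 1.5 kcal/mol apart, inside the margin.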